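`C/[CH:6]=[CH:8]/[CH:2]=[CH2:9].COC(=O)[CH:7]=[CH2:3]`

Student: Looking only at the two drawn molecules, how high a barrier and what kind of transition state can one foresee, and what does the calculation then say?

Let us begin where the forecaster began. On seeing the structures, the forecaster thought of a ring closure in which both new carbon-carbon bonds would be made in a single event. The forecaster reasoned that the ester group on C7 would pull electron density away from C3, so that C3 should be the more reactive end of its molecule. It reasoned that the methyl group on C6 would act as a weak donor, and that its effect should be felt mainly at the remote terminus C9. The pairing of C3 with C6 and of C7 with C9 was thought to be the less favourable electronic match, so the forecaster expected a barrier above that of the best-matched pathway, yet one that would stay in the ordinary range for partners of this kind. For the geometry, the forecaster expected two unequal forming bonds. The contact from C3 to C6 should be the shorter of the two, in the forecaster's view, and the contact from C7 to C9 should be the longer one. The forecaster judged that both distances would stand a long way from a finished single bond, and that the double bonds of the four-carbon unit would be only slightly reorganised. From this the forecaster concluded that the transition state should look like the starting materials and should come early on the path.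

Now to the structures themselves and to what was calculated. To fix the names, partner A is `[CH2:9]=[CH:2]/[CH:8]=[CH:6]/C`, which bears C2, C6, C8 and C9, and partner B is `[CH2:3]=[CH:7]C(=O)OC`, which bears C3 and C7. As drawn, C9-C7 forms and C6-C3 forms, and this closes a six-membered carbon ring in the product. Within that ring C9-C2 drops to a single bond, C8-C6 drops to a single bond, C7-C3 drops to a single bond, and C2-C8 rises to a double bond. The methyl group stays on C6 and the ester group stays on C7. The reacting atoms form a ring of six atoms at the saddle point, in the exo arrangement.

Geometry comes before energy. The optimised saddle point has C9-C7 measuring 2.39 Å at the transition state. On that distance, the forecast of 2.37 Å for C9-C7 came out 0.02 Å too short, which counts as a hit. The other new contact appears as C6-C3 measuring 2.13 Å. The forecast of 2.15 Å for C6-C3 came out 0.02 Å too long, which counts as a hit.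

The next question is how high the saddle point lies, and for that a convention is needed: the level is ωB97X-D/def2-TZVP//B3LYP-D3(BJ)/def2-SVP in the gas phase and the energies are given in electronic energy, unless something else is named; a barrier is counted from the separated molecules. Between the two partners the orbital energies show that the gap from the HOMO of partner A to the LUMO of partner B at B3LYP-D3(BJ)/def2-SVP, 4.8 eV, is smaller than the gap from the HOMO of partner B to the LUMO of partner A at B3LYP-D3(BJ)/def2-SVP, 6.8 eV. The climb can also be split into parts, and there the 19.3 kcal/mol of electronic energy to distort partner A, the 9.0 kcal/mol of electronic energy to distort partner B and the electronic interaction energy of -17.0 kcal/mol between them add up to the barrier of 11.3 kcal/mol in electronic energy above the separated molecules at B3LYP-D3(BJ)/def2-SVP in the gas phase. With the larger basis, the calculation arrives at a barrier in electronic energy above the separated molecules at ωB97X-D/def2-TZVP//B3LYP-D3(BJ)/def2-SVP in the gas phase that comes to 18.5 kcal/mol. As for the height, the blind forecast of 20.5 kcal/mol for the barrier in electronic energy above the separated molecules at ωB97X-D/def2-TZVP//B3LYP-D3(BJ)/def2-SVP in the gas phase came out 2.0 kcal/mol too high, which counts as a hit.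

What remains is where on the path the saddle point sits, and this is read from bond orders. A word on definitions: the charges are IAO charges and the bond orders are of Wiberg's kind, in the IAO basis, at B3LYP-D3(BJ)/def2-SVP. By that measure, C9-C7 has covered 30% of the way to its product bond order at the transition state, and C6-C3 has covered 41% of the way to its product bond order. Across both contacts, on average the two forming bonds stand at 35% of their change in bond order. Concerning the position along the path, the blind forecast that the transition state would be early holds: this is an early transition state.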